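Take this step with me and read it as drawn: `O=[N+]([O-])c1ccc(-c2cc[c:4](-[c:3]3[n:9][o:6][c:7](=O)[o:1]3)cn2)cc1>>O=[C:7]=[O:6].O=[N+]([O-])c1ccc(-c2cc[c:4]([N:9]=[C:3]=[O:1])cn2)cc1`. What sits on the reacting atoms? Start at C3. It belongs to the heterocycle on the left, and its one substituent outside that ring is a pyridine ring, attached through C4. The heterocycle has five ring atoms. They run C3, N9, O6, C7, O1 and back to C3. C7 carries another oxygen outside the ring, as a carbonyl group, and it is bonded to both ring oxygens, O6 and O1. N9 carries no substituent; its neighbours are C3 and O6.

Now look at C4, the pyridine carbon that bears the heterocycle. What stands next to it? Its two neighbours in the pyridine ring are carbons bearing hydrogen, and one of them is bonded to the ring nitrogen. Opposite C4 in the same ring, para to it, stands the carbon that holds a para-nitrophenyl group, and that carbon is itself bonded to the ring nitrogen.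

The step drawn here, read from left to right, is a loss of carbon dioxide from a dioxazolone to an isocyanate (the Lossen type).

What has to change between the two sides? Count the links, atom by atom. On the right, C4 is bonded to N9, so C4-N9 forms as a new bond. C4 and C3 are no neighbours on the right, so C4-C3 breaks. The heterocycle opens at two other places: N9-O6 breaks, and C7-O1 breaks. That makes one bond formed and three broken. Two more bonds change in the drawing: C3-O1 rises to a double bond, and O6-C7 rises to a double bond.

What leaves? C7 goes with O6 and its carbonyl oxygen, as carbon dioxide, `O=C=O`. What stays? N9, C3 and O1 make up the isocyanate group on C4 in `O=C=Nc1ccc(-c2ccc([N+](=O)[O-])cc2)nc1`, and the pyridine ring with its para-nitrophenyl group stands on both sides as drawn.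

Energies are electronic, at B3LYP-D3(BJ)/def2-SVP in the gas phase, counted from the minimum at the reactant end of the path; how far a bond has come means the share made of its change in Wiberg bond order between the path's two ends. The barrier comes to 42.3 kcal/mol, the reaction energy to -47.0 kcal/mol. The saddle point in numbers: C4-N9 2.16 Å (bond order 0.16), C4-C3 1.53 Å (bond order 0.85), N9-O6 1.91 Å (bond order 0.36) and C7-O1 2.17 Å (bond order 0.18). At the saddle point the four forming and breaking bonds have come 45% of their way on the mean; its class, 65 steps computed alike, has a median of 45%, with eight of ten from 44% to 46%: this step lies at that median. Of these steps the half with a reaction energy of -46.0 kcal/mol or under has its saddle points at a median of 45%, the other half at 46%: within a point of each other: in this class the two halves do not part; this step is of the more downhill half. Three classes, computed alike and ordered by their median reaction energies, each with that median and, behind it, the median of how far the bonds have come at its saddle points: this step's class, 65 steps: -46.0 kcal/mol, 45%; a transfer of two hydrogens from formic acid to a carbonyl group, drawn as one step, 66 steps: -17.7 kcal/mol, 42%; a [2+2] cycloreversion of a cyclobutanone to a ketene and an alkene, 32 steps: +22.7 kcal/mol, 52%. In this step's class the bonds have come within one point of the class's median in eight of ten or more of the steps: so much to allow for on a next step of the class.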